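Question: for the step `CN[C:8]#[N:5].C[O:2][CH:1](C)[CH3:7]>>C[CH:1]=[CH2:7].CN/[C:8](=[N:5]/[H])[O:2]C`, how high is the barrier and what does the transition state look like?

The forecaster could see the structures, the bonds that change, the level and the medium, and it could see no number of the calculation. Partner A is `C[O:2][CH:1](C)[CH3:7]`, which bears C1, O2, C7 and H7, and partner B is `CN[C:8]#[N:5]`, which bears N5 and C8. As drawn, C1 bears a methyl group, the oxygen O2 and the carbon C7, and O2 bears a second methyl group. C8 bears the methylamino nitrogen and is triply bonded to N5. Two bonds form, H7-N5 and O2-C8, and two break, C7-H7 and C1-O2. C1-C7 rises to a double bond, and C8-N5 goes from a triple to a double bond. The six atoms C1, O2, C8, N5, H7 and C7 make up the ring of the transition state.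

The forecaster reasoned that the carbon-oxygen bond at C1 and the carbon-hydrogen bond at C7 would have to loosen at once. It expected the nitrile to need bending and polarising to accept the alkoxy group at carbon and the proton at nitrogen. It reasoned that the amino lone pair should make N5 more basic toward H7 and, mistakenly, that it should make C8 more electrophilic; donation from that lone pair in fact makes C8 less electrophilic. It expected the secondary carbon C1 to stabilise positive character as C1-O2 stretched. The forecaster judged ether cleavage with hydrogen transfer to a weakly basic nitrile nitrogen demanding, and it inferred a figure for the barrier from that. The forecaster judged the carbon-oxygen bond strong and thought the new bonds at C8 and N5 would be well formed only once the nitrile had bent; it concluded that the transition state should be late. The forecaster pictured C1-O2 stretched past a normal single bond at the saddle point, and it pictured H7-N5 already short.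

Turning to the computed path, the path has a single stage, and its saddle point has a single imaginary frequency of 1208i cm-1. What moves in that mode? H7-N5 makes up 50% of the stretching of the four forming and breaking bonds in the imaginary mode, and C7-H7 makes up 45% of the stretching of the four forming and breaking bonds in the imaginary mode. The two bonds to oxygen supply the remainder: O2-C8 makes up 3% of the stretching of the four forming and breaking bonds in the imaginary mode, and C1-O2 makes up 2% of the stretching of the four forming and breaking bonds in the imaginary mode.

Next comes the energy of the step. Barriers are counted from the separated molecules; unless something else is named they are given in electronic energy, in the gas phase, at ωB97M-V/def2-TZVP//B3LYP-D3(BJ)/def2-SVP. Between the two ends of the step lies a reaction energy of -4.4 kcal/mol in electronic energy between the separate, relaxed molecules of the two sides at ωB97M-V/def2-TZVP//B3LYP-D3(BJ)/def2-SVP in the gas phase. The climb itself can be split into its parts: the 52.8 kcal/mol of electronic energy to distort partner A, the 18.5 kcal/mol of electronic energy to distort partner B and the electronic interaction energy of -13.4 kcal/mol between them add up to the barrier of 57.9 kcal/mol in electronic energy above the separated molecules at B3LYP-D3(BJ)/def2-SVP in the gas phase. The barrier that the question asks for is a barrier of 67.0 kcal/mol in electronic energy above the separated molecules at ωB97M-V/def2-TZVP//B3LYP-D3(BJ)/def2-SVP in the gas phase. The blind forecast of 52.0 kcal/mol for the barrier in electronic energy above the separated molecules at ωB97M-V/def2-TZVP//B3LYP-D3(BJ)/def2-SVP in the gas phase came out 15.0 kcal/mol too low.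

Now the geometry of the ring. For the bond leaving C1, the optimised structures have C1-O2 at 1.42 Å at the reactant end of the path and C1-O2 at 1.96 Å at the transition state. The forecast of 2.05 Å for C1-O2 came out 0.09 Å too long, which counts as a hit. Next comes the bond to the moving hydrogen, with H7-N5 at 1.02 Å at the product end of the path and H7-N5 at 1.44 Å at the transition state. The forecast of 1.35 Å for H7-N5 came out 0.09 Å too short, which counts as a hit. The bond that H7 leaves shows C7-H7 at 1.10 Å at the reactant end of the path and C7-H7 at 1.28 Å at the transition state. The bond that forms at C8 shows O2-C8 at 1.36 Å at the product end of the path and O2-C8 at 1.68 Å at the transition state.

The electrons come next, and for them the bond orders are of Wiberg's kind, in the IAO basis and the charges are IAO charges, at B3LYP-D3(BJ)/def2-SVP. At the nitrile end, the calculation has -0.32 e on N5 at the reactant end of the path and -0.50 e on N5 at the transition state. The moving hydrogen has 0.14 e on H7 at the reactant end of the path and 0.23 e on H7 at the transition state. Between the two molecules, partner A has given up 0.16 e of charge at the transition state, and partner B has taken up 0.16 e of charge at the transition state. The gap from the HOMO of partner A to the LUMO of partner B at B3LYP-D3(BJ)/def2-SVP, 7.4 eV, is smaller than the gap from the HOMO of partner B to the LUMO of partner A at B3LYP-D3(BJ)/def2-SVP, 8.4 eV.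

How far have the bonds come at the saddle point? The bond order of O2-C8 at the transition state, 0.54, is larger than that of H7-N5, 0.33, and the bond order of C7-H7 at the transition state, 0.54, is larger than that of C1-O2, 0.40. The remaining two ring bonds show a bond order of 1.30 for C1-C7 at the transition state and a bond order of 2.20 for C8-N5. For the forming pair, H7-N5 has made 36% of its change in bond order, and O2-C8 has made 52% of its change in bond order. For the breaking pair, C7-H7 has made 44% of its change in bond order, and C1-O2 has made 57% of its change in bond order. Over the ring, the four forming and breaking bonds have made 47% of their change in bond order on average, and the step has a synchronicity of 0.89 at the transition state. The blind forecast that the transition state would be late does not hold: the saddle point is central.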